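The bonds to be made and broken are read from the labelled reaction `COC(=O)c1ccc([C@@H:4]2[CH:9]=[CH:6][CH2:2][S@@:5](=O)[O:8]2)cc1>>COC(=O)c1ccc(/[CH:4]=[CH:9]\[CH:6]=[CH2:2])cc1.O=[S:5]=[O:8]`. The step drawn here, read from left to right, is a retro-hetero-Diels-Alder loss of sulfur dioxide from a sultine to a diene. The reactant is built on a six-membered ring of C4, C9, C6, C2, S5 and O8. C4 is a stereocentre in that ring: it carries one hydrogen and a benzene ring, and the position para to C4 on the benzene ring bears a methyl ester group. C9 and C6 each carry one hydrogen and are joined by the double bond of the ring. C2 is a methylene carbon bonded to C6 and to S5. S5 is the second stereocentre: it is singly bonded to C2 and to O8 and carries an exocyclic oxygen by a double bond. O8 links S5 to C4. Two ring bonds are lost: C2-S5 breaks at the methylene carbon, and C4-O8 breaks at the carbon that bears the benzene ring. C2-C6 rises to a double bond, C9-C4 rises to a double bond, and C6-C9 drops to a single bond. O8-S5 rises to a double bond. At the saddle point the reacting atoms form a ring of six atoms, and the shape is endo. The products are two separate molecules. The new diene has a methylene end at C2 and the benzene ring on C4, with the benzene ring and C6 cis across C9-C4. S5 now bears two doubly bonded oxygens in sulfur dioxide. Both barriers are electronic energies in the gas phase, counted from the reactant at its lowest located minimum, on geometries from B3LYP-D3(BJ)/def2-SVP. Between M06-2X/def2-TZVP and ωB97M-V/def2-TZVP this step's barrier moves by +0.1 kcal/mol: from 25.9 kcal/mol to 26.0 kcal/mol. That move has a median of -0.1 kcal/mol in its class (82 steps computed alike) and runs from -0.9 kcal/mol to +0.4 kcal/mol in eight of ten: this step lies inside that span. Between M06-2X/def2-TZVP and ωB97M-V/def2-TZVP the class's median move is small, -0.1 kcal/mol: on a next step of this class computed alike it is the allowance that counts: 0.8 kcal/mol around the barrier at M06-2X/def2-TZVP with the median added, as in eight of ten or more of these steps. For this step too the sum came within the allowance: 25.8 kcal/mol, 0.2 kcal/mol from its barrier at ωB97M-V/def2-TZVP; with nothing added the two barriers lie 0.1 kcal/mol apart; this step is itself among the 82 steps counted.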